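A trifluoromethyl group stands on one reacting carbon and a methoxymethyl group on one alkene carbon in the reaction as drawn, `C[N-:3][N+:2]#[C:6]C(F)(F)F.COC[CH:1]=[CH2:9]>>COC[C@@H:1]1[C:6](C(F)(F)F)=[N:2][N:3](C)[CH2:9]1`. The step drawn here, read from left to right, is a 1,3-dipolar cycloaddition of a nitrile imine to an alkene. The nitrile imine offers a chain of three reacting atoms: C6, N2 and N3. C6 carries the trifluoromethyl group and has a triple bond to N2. N2 bears a formal positive charge and stands between C6 and N3. N3 bears a formal negative charge and a methyl group. The alkene is allyl methyl ether. Its internal carbon, C1, carries one hydrogen and the methoxymethyl group, whose oxygen is separated from C1 by one methylene carbon. Its terminal carbon, C9, is a methylene end with two hydrogens and no other substituent. The two ends of the chain are the atoms that bond to the alkene: the carbon end, C6, goes to the substituted carbon C1, and the nitrogen end, N3, goes to the unsubstituted carbon C9. Two bonds form, C6-C1 and N3-C9. In the same step, C6-N2 drops to a double bond and C1-C9 drops to a single bond. The product has a new five-membered ring made of C1, C6, N2, N3 and C9, and it is drawn with no formal charges. In this ring, C6 bears the trifluoromethyl group and a double bond to N2, N3 keeps its methyl group, and C1 is a stereocentre bearing hydrogen and the methoxymethyl group. On geometries from B3LYP-D3(BJ)/def2-SVP throughout: electronic energies in the gas phase, with barriers from the separated molecules. -1.6 kcal/mol: by so much this step's barrier moves from M06-2X/def2-TZVP, 8.8 kcal/mol, to ωB97M-V/def2-TZVP, 7.2 kcal/mol. Over 173 steps of the class, computed alike, that change has a median of -1.2 kcal/mol; its middle eight tenths run from -1.7 kcal/mol to -0.7 kcal/mol: this step lies inside that span. What to allow for on a next step of this class computed alike: 0.5 kcal/mol around the barrier at M06-2X/def2-TZVP with the class's median added, as in eight of ten or more of these steps. For this step the sum is 7.6 kcal/mol and the barrier at ωB97M-V/def2-TZVP 7.2 kcal/mol: 0.4 kcal/mol apart, within the allowance; taken as it is, the barrier at M06-2X/def2-TZVP misses that at ωB97M-V/def2-TZVP by 1.6 kcal/mol; this step is itself among the 173 steps counted.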